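As drawn in `[CH2:6]=[N+:9]=[N-:5].COB(OC)/[CH:3]=[CH:4]/C>>COB(OC)[C@H:3]1[N:5]=[N:9][CH2:6][C@@H:4]1C`, a boron atom carrying two methoxy groups sits on C3 of the alkene, a methyl group sits on C4, and each of these two carbons also bears one hydrogen. As drawn, from left to right, this step is a 1,3-dipolar cycloaddition of a diazo compound to an alkene.

The diazo compound, `[CH2:6]=[N+:9]=[N-:5]`, is diazomethane, and its three reacting atoms form an unbranched chain. C6 carries two hydrogens and is joined by a double bond to N9, which in turn is joined by a double bond to the terminal N5. The formal positive charge stands on N9 and the formal negative charge on N5. The alkene, `C/[CH:4]=[CH:3]/B(OC)OC`, is the dimethyl ester of a propenylboronic acid. Its C3-C4 double bond is drawn trans, with the boron group and the methyl group on opposite sides. The boron atom, its two methoxy groups and the methyl group on C4 stay attached as drawn, and none of their bonds is among those that change.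

Two bonds form in this step. C6-C4 forms between the methylene end of the diazo compound and the alkene carbon that bears the methyl group. N5-C3 forms between the terminal nitrogen and the alkene carbon that bears boron. C6-N9 drops to a single bond, and C4-C3 drops to a single bond. N9-N5 is drawn as a double bond on each side of the arrow.

The product, `COB(OC)[C@H:3]1[N:5]=[N:9][CH2:6][C@@H:4]1C`, is neutral throughout as drawn and holds a new five-membered ring of three carbons and two nitrogens. In it C3 bears boron and N5, C4 bears the methyl group and C6, and both C3 and C4 are drawn as defined stereocentres.

B3LYP-D3(BJ)/def2-SVP for energies, geometries and harmonic frequencies alike, ideal gases at 298.15 K and 1 atm each; in this class two molecules meet at the saddle point, and barriers count from the separated molecules. A Gibbs free energy of activation adds to the electronic barrier the changes in zero-point energy, thermal enthalpy and, times minus the temperature, entropy. In electronic energy 9.1 kcal/mol, in free energy 23.1 kcal/mol: this reaction's correction comes to +14.0 kcal/mol. Two molecules become one unit at the saddle point, so free motion turns into vibration: the entropy term alone comes to +13.0 kcal/mol. Four in five of 641 counted reactions of the class show a correction from +13.4 kcal/mol to +15.5 kcal/mol, median +14.4 kcal/mol; here it lies inside that range. Among these reactions a correction of +14.4 kcal/mol brought the electronic barrier to the one in free energy, within a margin of 1.1 kcal/mol, in at least four cases in five. 9.1 kcal/mol plus 14.4 kcal/mol makes 23.5 kcal/mol; computed: 23.1 kcal/mol; the gap, 0.4 kcal/mol, lies inside the margin.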